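Bonds to make in `CCC/[CH:2]=[N+:6]1\CCC(=O)[N-:7]1.C[CH:9]=[O:8]>>CCC[C@H:2]1[N:6]2CCC(=O)[N:7]2[O:8][C@H:9]1C`: two bonds form, C2-C9 and N7-O8. C2-N6 drops to a single bond, and C9-O8 drops to a single bond. As drawn, from left to right, this step is a 1,3-dipolar cycloaddition of an azomethine imine to a carbonyl group. This way round is one of two ways in which these two partners could add; calculation alone does not settle which way such partners take in an experiment.

Now the structures, atom by atom. The ring in `CCC/[CH:2]=[N+:6]1\CCC(=O)[N-:7]1` has five members, and one of them is the carbon of a carbonyl group. N6 is the dipole's middle atom: it carries the formal plus charge, is double-bonded to C2 and is singly bonded to N7. N7 carries the formal minus charge and is bonded to the ring's carbonyl carbon. C2 holds one hydrogen and a propyl chain. In `C[CH:9]=[O:8]`, C9 holds one hydrogen and a methyl group and is double-bonded to O8. In `CCC[C@H:2]1[N:6]2CCC(=O)[N:7]2[O:8][C@H:9]1C` both nitrogens are neutral, and the atoms C2, N6, N7, O8 and C9 stand in one new ring, which shares N6 and N7 with the old one. O8 now links N7 to C9, and C2 and C9 are the two stereocentres as drawn. The transition state on this path is endo: the methyl group on C9 points to the side of N6.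

For the numbers along the way, energies are given in electronic energy at B3LYP-D3(BJ)/def2-SVP in the gas phase and a barrier is counted from the complex of the two partners, unless something else is named. Likewise, bond orders are Wiberg bond orders in the IAO basis.

Look at the two new bonds, C2-C9 and N7-O8: 1% into the stretch of the path in which the bonds change, the electronic energy at B3LYP-D3(BJ)/def2-SVP in the gas phase stands at 14.0 kcal/mol above the complex of the two partners; C2-C9 is 2.60 Å long (bond order 0.07), N7-O8 is 2.58 Å long (0.04).

Do C2-C9 and N7-O8 change together or one after the other? Along the path C2-C9 changes before N7-O8. How far into the stretch does each new bond get to the midpoint of its change? C2-C9 has made half of its change by 50% of the stretch of the path in which the bonds change, and N7-O8 has made half of its change by 71% of that stretch. The path has a single stage.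

Where does the transition state lie? The transition state lies at 62% of the stretch of the path in which the bonds change. And what do C2-C9 and N7-O8 look like there? 62% into the stretch of the path in which the bonds change, the electronic energy at B3LYP-D3(BJ)/def2-SVP in the gas phase stands at 31.4 kcal/mol above the complex of the two partners; C2-C9 is 1.77 Å long (bond order 0.68), N7-O8 is 2.10 Å long (0.33).

How high is that saddle point? The step has a barrier of 31.4 kcal/mol above the complex of the two partners, in electronic energy at B3LYP-D3(BJ)/def2-SVP in the gas phase. Beside it stands a barrier of 33.3 kcal/mol above the complex of the two partners, in electronic energy at ωB97M-V/def2-TZVP//B3LYP-D3(BJ)/def2-SVP in the gas phase.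

Which of the two new bonds has come further at the transition state? C2-C9 is further along than N7-O8 at the transition state. How far have the two come on average? The two forming bonds have made 56% of their change in bond order at the transition state, on average: by that measure (under 40% early, over 60% late) it is central; where it lies on the way, in per cent of the stretch, is another measure.

Then look again at C2-C9 and N7-O8: 75% into the stretch of the path in which the bonds change, the electronic energy at B3LYP-D3(BJ)/def2-SVP in the gas phase stands at 31.0 kcal/mol above the complex of the two partners; C2-C9 is 1.66 Å long (bond order 0.82), N7-O8 is 1.94 Å long (0.47).

The point at 75% of that stretch is not the path's end: its energy stands 4.2 kcal/mol above the minimum at the product end of the path. The step has a reaction energy of 26.8 kcal/mol between the minima at the two ends of the path, in electronic energy at B3LYP-D3(BJ)/def2-SVP in the gas phase.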